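I begin at the reactant end of the path, with both partners as drawn. The whole reaction is `C/[N:9]=[CH:5]/C.[H]/N=[CH:2]\[O:7]N>>[H]/N=[CH:2]\[CH:5](C)[N:9](C)[O:7]N`. I read it atom by atom.

I take `C/[N:9]=[CH:5]/C`. C5 carries a methyl group and one hydrogen. A double bond joins C5 to N9. N9 carries the second methyl group.

Now `[H]/N=[CH:2]\[O:7]N`. C2 carries one hydrogen, a double bond to a nitrogen that bears hydrogen, and a single bond to O7. O7 in turn holds an amino nitrogen.

Next I read the product, `[H]/N=[CH:2]\[CH:5](C)[N:9](C)[O:7]N`. C2 keeps its double bond to nitrogen and is now bonded to C5. O7 keeps its amino nitrogen and is now bonded to N9. C5 and N9 each still carry their methyl groups.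

I write down the changes. C5-C2 forms. N9-O7 forms. C2-O7 breaks. C5-N9 drops to a single bond. So two bonds form and one breaks, and O7 changes partner, from C2 to N9. C5, C2, O7 and N9 are the reacting atoms, and at the transition state they form a ring of four atoms.

I fix my terms now. For the energies, what follows is electronic energy at B3LYP-D3(BJ)/def2-SVP in the gas phase wherever nothing else is named, with each barrier counted from the complex of the two partners. For the bonds, by bond order is meant the Wiberg bond order in the IAO basis.

Questions stay open, and I take them in turn. Where on the way does the transition state lie? The transition state comes at 43% of the stretch of the path in which the bonds change. For that saddle point I have a barrier in electronic energy above the complex of the two partners at B3LYP-D3(BJ)/def2-SVP in the gas phase that comes to 82.4 kcal/mol. Right beside it stands a barrier in electronic energy above the complex of the two partners at ωB97M-V/def2-TZVP//B3LYP-D3(BJ)/def2-SVP in the gas phase that comes to 92.1 kcal/mol.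

Do C5-C2 and N9-O7 change together, or one after the other? Along the path N9-O7 lags behind C5-C2. Which of those two new bonds has come further at the transition state? C5-C2 is further along than N9-O7 at the transition state. The path runs in one stage.

I follow the path now. I look at C5-C2, N9-O7 and C2-O7 next. At 50% of the stretch of the path in which the bonds change the electronic energy at B3LYP-D3(BJ)/def2-SVP in the gas phase is 80.7 kcal/mol above the complex of the two partners, with C5-C2 at 1.65 Å (bond order 0.78), N9-O7 at 2.01 Å (0.46), C2-O7 at 1.83 Å (0.36).

Then I return to N9-O7 and C2-O7, the two bonds at O7. At 100% of that stretch the energy is 46.5 kcal/mol, with C5-C2 at 1.52 Å (bond order 0.97), N9-O7 at 1.58 Å (0.84), C2-O7 at 2.25 Å (0.05).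

At 100% of that stretch the path is not yet at its end: the energy there lies 16.1 kcal/mol above the minimum at the product end of the path. The calculation gives a reaction energy of 30.4 kcal/mol in electronic energy between the minima at the two ends of the path at B3LYP-D3(BJ)/def2-SVP in the gas phase.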